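Look at the ring before anything else. The reactant `O[C@H]1CCOC1` is a five-membered ring holding one oxygen atom, and with labels it reads `C1O[CH2:1][CH2:5][C@@H:2]1[OH:8]`. C2 carries the hydroxyl group, whose atoms are O8 and H8. C5 is the methylene group next to C2. C1 comes next in the ring, sits beside the ring oxygen, and carries H1.

Which bonds must change? Read them off the products `[H][H]` and `[CH2:5]=[CH:1]OC[CH:2]=[O:8]`. The new bond H8-H1 forms. C1-H1 breaks, O8-H8 breaks, and the ring bond C2-C5 breaks, so the ring opens. C5-C1 rises to a double bond, and O8-C2 rises to a double bond as well. Count the reacting atoms and you find six of them, H8, O8, C2, C5, C1 and H1, forming a ring of six atoms at the transition state.

What would you guess from the drawing alone? A forecaster who saw only the structures expected a costly step. The forecaster reasoned that H1 would have to leave C1 like a hydride and meet the acidic hydrogen of the hydroxyl group. It reasoned that the ring oxygen beside C1 could steady the positive character growing on C1, and that the new carbonyl group should pay back part of the cost. The forecaster held that the transfer of the hydrogens would be the driving event, so C2-C5 should give way only as the carbonyl group appears. The forecaster judged the six-atom arrangement tight, and it expected a central transition state. The forecaster thought that all changes would pass through a single saddle point.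

Now walk along the path with me. Two conventions are needed on the way. For the energies, the level is B3LYP-D3(BJ)/def2-SVP in the gas phase and the energies are given in electronic energy, unless something else is named; a barrier is counted from the minimum at the reactant end of the path. For the bonds, by bond order is meant the Wiberg bond order in the IAO basis, by charge the IAO charge.

Where do the four changing bonds stand near the reactant end? The calculation gives this starting picture of the two hydrogens and the ring bond: 5% into the stretch of the path in which the bonds change, the electronic energy at B3LYP-D3(BJ)/def2-SVP in the gas phase stands at 29.2 kcal/mol above the minimum at the reactant end of the path; H8-H1 is 1.49 Å long (bond order 0.06), C1-H1 is 1.40 Å long (0.80), C2-C5 is 1.62 Å long (0.94), O8-H8 is 0.98 Å long (0.80).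

How high is the top? The calculation gives a 77.0 kcal/mol barrier in electronic energy above the minimum at the reactant end of the path at B3LYP-D3(BJ)/def2-SVP in the gas phase. On the same geometries it also gives an 84.3 kcal/mol barrier in electronic energy above the minimum at the reactant end of the path at ωB97M-V/def2-TZVP//B3LYP-D3(BJ)/def2-SVP in the gas phase. On the height, the blind forecast of 77.0 kcal/mol for the barrier in electronic energy above the minimum at the reactant end of the path at B3LYP-D3(BJ)/def2-SVP in the gas phase came out exactly right, which counts as a hit.

And where on the path is that top? According to the calculation, the transition state lies at 42% of the stretch of the path in which the bonds change. On its character, the blind forecast that the transition state would be central does not hold: judged by how far the bond changes have come, the transition state is late.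

Do the bonds change as one, or in a sequence? Keep your eye on the hydrogen at C1 and on the ring bond. In the calculation C1-H1 is half changed at 21% of the stretch of the path in which the bonds change, while C2-C5 is half changed at 65% of that stretch. On the sequence, the blind forecast that C1-H1 would change before C2-C5 along the path holds: along the path C1-H1 changes before C2-C5. The other hydrogen tells you something too: along the path C2-C5 lags behind O8-H8.

Does that sequence split the path into parts? On the shape of the path, the blind forecast that the path would run in one stage holds: the path runs in one stage.

Finally, look beyond the top, toward the product end, and ask what remains of the ring bond once the dihydrogen molecule is there. The calculation places the atoms as follows: 75% into the stretch of the path in which the bonds change, the electronic energy at B3LYP-D3(BJ)/def2-SVP in the gas phase stands at 70.6 kcal/mol above the minimum at the reactant end of the path; H8-H1 is 0.77 Å long (bond order 0.94), C1-H1 is 2.61 Å long (0.01), C2-C5 is 1.98 Å long (0.37), O8-H8 is 1.96 Å long (0.05).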